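The bonds to be made and broken are read from the reaction as drawn, `C1C[N+:9]([O-:8])=[CH:6]C1.C[N:3]=[CH2:5]>>C[N:3]1[C@@H:6]2CCC[N:9]2[O:8][CH2:5]1`. As drawn, from left to right, this step is a 1,3-dipolar cycloaddition of a nitrone to an imine. On the left stands the nitrone `[O-:8][N+:9]1=[CH:6]CCC1`, a five-membered ring in which N9 carries a formal positive charge, O8 a formal negative charge, and C6 one hydrogen. Beside it stands the imine `[CH2:5]=[N:3]C`, with a methyl group on N3 and a methylene end at C5. On the right stands the neutral bicyclic product `C[N:3]1[CH2:5][O:8][N:9]2CCC[C@@H:6]12`. Two bonds form, C6-N3 and O8-C5, and no bond is lost outright. C6-N9 drops to a single bond, and N3-C5 drops to a single bond. The new five-membered ring runs through N3, C6, N9, O8 and C5, and it shares C6-N9 with the ring of the nitrone. C6, a stereocentre in the product as drawn, bears hydrogen, N3, N9 and a ring carbon. Reaction energies are differences between the separate, relaxed molecules of the two sides; all energies are electronic energies in the gas phase; the two levels differ in how the energy is computed, not in the structures: the geometries are those of B3LYP-D3(BJ)/def2-SVP. This step's reaction energy is -22.4 kcal/mol at B3LYP-D3(BJ)/def2-SVP and -15.2 kcal/mol at B3LYP-D3(BJ)/def2-TZVP: the reaction energy shifts by +7.2 kcal/mol. For this class (73 counted steps), the same change of level shifts the reaction energy by +7.7 kcal/mol in the median, by +6.9 kcal/mol to +9.6 kcal/mol in eight of ten; among those counted, this step lies inside that span. With a further step of this class in hand, the reaction energy at B3LYP-D3(BJ)/def2-TZVP is estimated as the one at B3LYP-D3(BJ)/def2-SVP plus 7.7 kcal/mol; 1.9 kcal/mol is the margin (how far that span reaches from its median); that margin is on the change of level alone. Applied to this step, the rule turns -22.4 kcal/mol into -14.7 kcal/mol (plus 7.7 kcal/mol); the value computed at B3LYP-D3(BJ)/def2-TZVP is -15.2 kcal/mol; the two values lie 0.5 kcal/mol apart, inside the margin. On the same geometries the more reliable ωB97M-V/def2-TZVP gives this step a reaction energy of -26.0 kcal/mol.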